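`CC(C)C[C:6]([CH2:9][O:8][CH:7]=[CH2:4])=[CH2:5]`

Two bonds carry this step: C4-C5 forms and O8-C9 breaks. The starting material is `C=COCC(=C)CC(C)C`, drawn with labels as `CC(C)C[C:6]([CH2:9][O:8][CH:7]=[CH2:4])=[CH2:5]`. In it O8 links the vinyl group, C7 and C4, to the methylene C9, and C9 is attached to C6, which bears the terminal methylene C5 and the isobutyl group. The isobutyl group is a spectator throughout.

The other four bonds of the reacting set change their order as drawn. C7-O8 rises to a double bond, which gives the aldehyde. C9-C6 rises to a double bond, which gives the alkene of the product. C4-C7 drops to a single bond. C6-C5 drops to a single bond. The product is `[CH2:9]=[C:6]([CH2:5][CH2:4][CH:7]=[O:8])CC(C)C`, an aldehyde whose chain runs from C7 through C4 and C5 to C6.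

At the saddle point the reacting atoms form a ring of six atoms, and its shape is a boat. The saddle point and the minima on both sides were optimised at B3LYP-D3(BJ)/def2-SVP in the gas phase. The other levels are single points on those structures.

For anyone who wants to quote a barrier for this rearrangement, the open questions are practical ones. How high is the barrier? By how much does the number differ when the same structures are evaluated at another level? And what does the reaction energy look like across the same levels?

A word on conventions comes before any energy: energies are given in electronic energy at B3LYP-D3(BJ)/def2-SVP in the gas phase, unless something else is named, and a barrier is counted from the reactant at its lowest located minimum.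

The shifts come next, starting with the level that keeps the basis set of the geometry. Set against B3LYP-D3(BJ)/def2-SVP, PBE0-D3(BJ)/def2-SVP//B3LYP-D3(BJ)/def2-SVP raises the barrier, counted from the reactant at its lowest located minimum, by 3.2 kcal/mol, both in electronic energy in the gas phase. The remaining level changes the basis set as well. Set against B3LYP-D3(BJ)/def2-SVP, ωB97M-V/def2-TZVP//B3LYP-D3(BJ)/def2-SVP raises the barrier, counted from the reactant at its lowest located minimum, by 5.3 kcal/mol, both in electronic energy in the gas phase.

Now the barriers themselves, in the same order of levels. Keeping the structures of the saddle point and of the minima on both sides as B3LYP-D3(BJ)/def2-SVP gave them, the barrier in electronic energy above the reactant at its lowest located minimum in the gas phase is 31.9 kcal/mol at B3LYP-D3(BJ)/def2-SVP, 35.1 kcal/mol at PBE0-D3(BJ)/def2-SVP and 37.2 kcal/mol at ωB97M-V/def2-TZVP.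

The reaction energies close the account. At the geometry's own level the calculation finds a reaction energy of -17.0 kcal/mol in electronic energy between the separate, relaxed molecules of the two sides at B3LYP-D3(BJ)/def2-SVP in the gas phase. The second level yields a reaction energy of -18.2 kcal/mol in electronic energy between the separate, relaxed molecules of the two sides at PBE0-D3(BJ)/def2-SVP//B3LYP-D3(BJ)/def2-SVP in the gas phase. For the third level the result is a reaction energy of -17.6 kcal/mol in electronic energy between the separate, relaxed molecules of the two sides at ωB97M-V/def2-TZVP//B3LYP-D3(BJ)/def2-SVP in the gas phase.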